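Here is the drawing, and the thing to read off it is what sits on the reacting atoms: `FC(F)(F)c1ccc([N:4]=[N+:5]=[N-:7])cc1.COC[C:9]#[CH:8]>>COC[c:9]1[n:7][n:5][n:4](-c2ccc(C(F)(F)F)cc2)[cH:8]1`. As drawn, from left to right, this step is a 1,3-dipolar cycloaddition of an azide to an alkyne.

The molecule `[N-:7]=[N+:5]=[N:4]c1ccc(C(F)(F)F)cc1` is an aryl azide. Its benzene ring carries the azide chain on one carbon and a trifluoromethyl group para to it. The chain runs N4, N5, N7: N4 is bonded to the ring, N5 is drawn with a positive charge, and N7, at the open end, is drawn with a negative charge. Its partner `[CH:8]#[C:9]COC` is a small alkyne. C8 is the end of the triple bond and carries one hydrogen. C9 carries a methylene group, and that methylene is tied to the oxygen of a methoxy group.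

The two molecules become one on the product side, `COC[c:9]1[cH:8][n:4](-c2ccc(C(F)(F)F)cc2)[n:5][n:7]1`, built around a five-membered triazole ring of three nitrogens and two carbons. N4-C8 is a new bond and N7-C9 is a new bond, and between them they close the ring. The alkyne's triple bond appears no more on the product side, and its two carbons are ring neighbours. N5-N7, drawn double in the azide, is also a ring bond now. The drawn charges on N5 and N7 are absent from the product. In the ring, N4 bears the aryl group and has C8 as its new neighbour. C8 bears the one hydrogen and stands between N4 and C9. C9 bears the methoxymethyl group and has N7 as its new neighbour.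

The two levels differ in how the energy is computed, not in the structures: the geometries are those of B3LYP-D3(BJ)/def2-SVP; by reaction energy is meant the difference between the separate, relaxed molecules of the two sides; all energies are electronic energies in the gas phase. The reaction energy of this step is -66.5 kcal/mol at B3LYP/def2-SVP, -72.3 kcal/mol at B3LYP-D3(BJ)/def2-SVP; that is a shift of -5.8 kcal/mol. Over 427 counted steps of this class, the same change of level shifts the reaction energy by -6.7 kcal/mol in the median, by -8.2 kcal/mol to -5.3 kcal/mol in eight of ten; this step, one of those counted, lies inside that span. On a further step of the class, the estimate of the reaction energy at B3LYP-D3(BJ)/def2-SVP is the value at B3LYP/def2-SVP less 6.7 kcal/mol, allowing 1.5 kcal/mol, that span's farthest reach from its median; the margin tells how well the one level can stand in for the other in this class, not how accurate either is. On this step: -66.5 kcal/mol less 6.7 kcal/mol gives -73.2 kcal/mol; the value computed at B3LYP-D3(BJ)/def2-SVP is -72.3 kcal/mol; the two values lie 0.9 kcal/mol apart, inside the margin.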